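`CC(C)[C:2]1=[CH:4][CH2:6][C:5](=O)[O:7][C@H:9]1C>>CC(C)/[C:2]([CH:4]=[CH2:6])=[CH:9]\C.O=[C:5]=[O:7]`

`CC(C)C[C:2]1=[CH:4][CH2:6][C:5](=O)[O:7][C@H:9]1C>>CC(C)C/[C:2]([CH:4]=[CH2:6])=[CH:9]\C.O=[C:5]=[O:7]`

The two reactions shown share their class: either one, taken from left to right as drawn, is a retro-hetero-Diels-Alder loss of carbon dioxide from a 3,6-dihydro-2-pyranone to a diene.

One group separates the two structures: the substituent on C2 is isopropyl in the isopropyl member and isobutyl in the isobutyl member. The left-hand side of each reaction holds one molecule, a six-membered cyclic ester. The right-hand side holds two molecules, a diene and carbon dioxide. The bonds that change are the same in both members. C6-C5 breaks and C9-O7 breaks, so the ring is gone on the right-hand side, and C5, O7 and the carbonyl oxygen form the carbon dioxide. C2-C9 rises to a double bond, C6-C4 rises to a double bond, and O7-C5 rises to a double bond, while C4-C2 drops to a single bond. The changed group stands on C2 on both sides, directly on an atom whose bonds change and next to C4 and C9. C2 is a ring atom on the left-hand side and the diene carbon between C4 and C9 on the right-hand side. In the isopropyl member, the carbon bound to C2 carries two methyl groups. In the isobutyl member, a methylene stands between C2 and the carbon that carries the two methyl groups.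

One definition serves both members: right-hand side less left-hand side, taken between the separate, relaxed molecules of the two sides; the level B3LYP-D3(BJ)/def2-SVP and the gas phase are common to the four reaction energies; a difference of 1.0 kcal/mol or less is too close to call; above that, the lower reaction energy is the more negative or less positive one; the structures of reactants and products were optimised once, at B3LYP-D3(BJ)/def2-SVP, and their harmonic frequencies come from that level too; a molecule's zero-point-corrected energy takes in, beside the electronic energy, the energy that its harmonic vibrations keep at absolute zero.

In electronic energy the isopropyl member shows a reaction energy of 7.3 kcal/mol, the isobutyl member one of 4.2 kcal/mol, so that the isobutyl member lies 3.1 kcal/mol lower.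

Taken in the zero-point-corrected energy, the reaction energy is 3.5 kcal/mol in the isopropyl member's case and 0.7 kcal/mol in the isobutyl member's; the difference comes to 2.8 kcal/mol, and the lower value belongs to the isobutyl member.

The isobutyl member's reaction energy less the isopropyl member's equals the energy of an exchange on paper, in which the isobutyl member's reaction runs forwards and the isopropyl member's backwards.

The shifts from electronic energy to the zero-point-corrected energy are -3.8 kcal/mol (the isopropyl member) and -3.5 kcal/mol (the isobutyl member); the difference reads -3.1 kcal/mol in electronic energy and -2.8 kcal/mol in the zero-point-corrected energy and so changes by 0.3 kcal/mol.

For this class the count runs over 300 pairs, which draw on 247 reactions: the median shift of a reaction energy is 3.7 kcal/mol in size, the median change of a difference 0.1 kcal/mol; eight in ten differences change by 0.3 kcal/mol or less; for the 215 pairs that can be ranked in electronic energy, the ranking in the zero-point-corrected energy is the same in 206, reversed in none and too close to call in 9; that count includes this pair.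

For one more pair from the class, estimate the difference in the zero-point-corrected energy by the one in electronic energy; eight times out of ten the two lie within 0.3 kcal/mol; the ranking is kept in 206 of 215 ranked pairs; single reaction energies are shifted at least twice as much, 3.7 kcal/mol against 0.1 kcal/mol in the median; the counts compare one setting with the other and give no verdict on the harmonic treatment.

In this pair the difference changes by 0.3 kcal/mol, within the rule's 0.3 kcal/mol; the isobutyl member stays the lower member, in electronic energy and in the zero-point-corrected energy.

How often such an estimate holds was counted on some computed cases of the class; for further cases it may hold less often.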